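The question is to trace the path of `CCOC(=O)[C:2]#[N+:3][O-:4].C[CH:9]=[S:5]>>CCOC(=O)[C:2]1=[N:3][O:4][C@@H:9](C)[S:5]1` from the reactant end to the product end, with its barrier and the place of its transition state.

The ring of atoms in which the bonds change has five members, C2, N3, O4, C9 and S5. Going round it, C2 is joined to N3, N3 to O4, O4 to C9, C9 to S5, and S5 back to C2. C2, N3 and O4 belong to the nitrile oxide `CCOC(=O)[C:2]#[N+:3][O-:4]`, where C2 carries the ester group, N3 a formal positive charge and O4 a formal negative charge. C9 and S5 belong to `C[CH:9]=[S:5]`, the partner with the thiocarbonyl group, and C9 carries its methyl group.

The step drawn here, read from left to right, is a 1,3-dipolar cycloaddition of a nitrile oxide to a thiocarbonyl group.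

Two bonds form, C2-S5 and O4-C9. On the left, C2 has no bond to S5 and O4 has none to C9. C2-N3 is drawn triple on the left and double on the right. S5-C9 drops to a single bond. N3-O4 is drawn single on both sides, with formal charges only on the left. The drawn product `CCOC(=O)[C:2]1=[N:3][O:4][C@@H:9](C)[S:5]1` is a five-membered ring with no formal charges, in which C2 keeps the ester group and C9 keeps the methyl group and is a stereocentre.

What follows is electronic energy at B3LYP-D3(BJ)/def2-SVP in the gas phase, with each barrier counted from the complex of the two partners, wherever nothing else is named. Throughout, by bond order is meant the Wiberg bond order in the IAO basis.

The two distances to watch are those of the new bonds, C2-S5 and O4-C9. 26% into the stretch of the path in which the bonds change, the electronic energy at B3LYP-D3(BJ)/def2-SVP in the gas phase stands at 7.6 kcal/mol above the complex of the two partners; C2-S5 is 2.56 Å long (bond order 0.17), O4-C9 is 2.51 Å long (0.13).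

How high is the barrier? The calculation finds an 8.1 kcal/mol barrier above the complex of the two partners, in electronic energy at B3LYP-D3(BJ)/def2-SVP in the gas phase. Beside it stands an 8.9 kcal/mol barrier above the complex of the two partners, in electronic energy at ωB97M-V/def2-TZVP//B3LYP-D3(BJ)/def2-SVP in the gas phase.

Where does the transition state lie? The transition state comes at 35% of the stretch of the path in which the bonds change.

Is it early or late by the bond orders? Early or late is judged here by the bond orders: on average the two forming bonds have come 23% of their way at the transition state (early under 40%, late over 60%), which makes it early; the place on the way, in per cent of the stretch, is a second measure. The path runs in one stage.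

On the other side of the barrier, the atoms to look at are again S5 with C2 and O4 with C9. 99% into the stretch of the path in which the bonds change, the electronic energy at B3LYP-D3(BJ)/def2-SVP in the gas phase stands at 29.9 kcal/mol below the complex of the two partners; C2-S5 is 1.87 Å long (bond order 0.98), O4-C9 is 1.52 Å long (0.87). At 99% of that stretch the path is not yet at its end: the energy there lies 4.3 kcal/mol above the minimum at the product end of the path. For the whole step the calculation gives a reaction energy of -34.2 kcal/mol between the minima at the two ends of the path, in electronic energy at B3LYP-D3(BJ)/def2-SVP in the gas phase. For steps of this kind the more reliable ωB97M-V/def2-TZVP puts the reaction energy about 10 kcal/mol lower than B3LYP-D3(BJ)/def2-SVP does, which would make it about -44 kcal/mol for this step.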